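Both reactions start from the same molecule, `C=NCC(=O)OC`, and follow the same drawn change. The hydrogen member is `[CH:4]#[N+:1][CH2-:6].COC(=O)C[N:7]=[CH2:5]>>COC(=O)C[N:7]1[CH2:6][N:1]=[CH:4][CH2:5]1`, and the ethyl member is `CC[C:4]#[N+:1][CH2-:6].COC(=O)C[N:7]=[CH2:5]>>CC[C:4]1=[N:1][CH2:6][N:7](CC(=O)OC)[CH2:5]1`. In each, C4 and C5 join in a new bond, C6 and N7 join in a second new bond, N1-C4 drops from a triple to a double bond, and C5-N7 drops to a single bond. Each product holds a five-membered ring.

The two reactions differ at one place: the group on C4 is hydrogen in `[CH:4]#[N+:1][CH2-:6]` and ethyl in `[CH2-:6][N+:1]#[C:4]CC`. C4 gains a bond in this step, and the varied group therefore sits directly on a reacting atom. What does this one change do to the barrier? What happens to the charge on C4 at the transition state, and to the charge on C6, the other reacting carbon of the same molecule? Where does each reaction end?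

Unless something else is named, barriers are counted from the separated molecules and given in electronic energy, in the gas phase, at ωB97M-V/def2-TZVP//B3LYP-D3(BJ)/def2-SVP. In the calculation, going from the hydrogen member to the ethyl member lowers the barrier in electronic energy above the separated molecules at ωB97M-V/def2-TZVP//B3LYP-D3(BJ)/def2-SVP in the gas phase by 1.6 kcal/mol, from 3.5 kcal/mol to 1.9 kcal/mol.

The transition states come next. By bond order is meant the Wiberg bond order in the IAO basis, by charge the IAO charge, at B3LYP-D3(BJ)/def2-SVP. On the reaction path, the transition state is early in both members. C4-C5 is the new bond at the atom that carries the varied group, and C6-N7 is the other new bond. How far has each bond come in the two members, and what charge sits on C5 and N7? The two members are about the same in the share of its change in bond order that C4-C5 has made, the share of its change in bond order that C6-N7 has made, the charge on C5 and the charge on N7, all at the transition state.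

The charges on the two carbons of the varied molecule remain. At C4 itself, the charge on C4 at the transition state of the ethyl member, 0.06 e, is more positive than that at the transition state of the hydrogen member, -0.13 e. C6 is joined to C4 through N1, and at this atom the charge on C6 at the transition state of the hydrogen member, -0.16 e, is more positive than that at the transition state of the ethyl member, -0.20 e.

For the ends of the two reactions, the reaction energy in electronic energy between the separate, relaxed molecules of the two sides at ωB97M-V/def2-TZVP//B3LYP-D3(BJ)/def2-SVP in the gas phase for the ethyl member, -72.7 kcal/mol, is lower than that for the hydrogen member, -70.5 kcal/mol.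

The method used for the geometries gives its own pair of barriers: the barrier in electronic energy above the separated molecules at B3LYP-D3(BJ)/def2-SVP in the gas phase for the ethyl member, -2.5 kcal/mol, is lower than that for the hydrogen member, -0.4 kcal/mol.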